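Notes to self on what "the barrier" means for this cycloaddition. Start from the drawings. The azide `C[Si](C)(C)[N:8]=[N+:9]=[N-:2]` carries a trimethylsilyl group on N8; N9 is the middle nitrogen and N2 the free end. The partner `C[C:1]1=[CH:3]C1` is a three-membered ring with a methyl group on C1 and a hydrogen on C3. In `C[Si](C)(C)[N:8]=[N+:9]=[N-:2].C[C:1]1=[CH:3]C1>>C[Si](C)(C)[N:8]1[N:9]=[N:2][C@@:1]2(C)C[C@@H:3]12` the bonds N8-C3 and N2-C1 form. The reacting atoms make a ring of five atoms at the transition state. The product `C[C@]12C[C@H]1N([Si](C)(C)C)N=N2` has the new nitrogen-containing ring fused to the small carbon ring.

The forecaster reasoned that the double bond in the small ring has exposed, high-lying orbitals. It reasoned that bending those carbons toward the saddle point should cost next to nothing, so the climb should come out below that of an azide adding to an ordinary alkene. For the reaction energy the forecaster expected the usual gain from trading pi bonds for sigma bonds, plus relief in the small ring. It thought that the ring fusion would give back part of that gain.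

Convention before any number: energies are given in electronic energy at ωB97M-V/def2-TZVP//B3LYP-D3(BJ)/def2-SVP in the gas phase, unless something else is named, and a barrier is counted from the separated molecules. The saddle point then stands as a 17.6 kcal/mol barrier in electronic energy above the separated molecules at ωB97M-V/def2-TZVP//B3LYP-D3(BJ)/def2-SVP in the gas phase. On the height of the climb, the blind forecast of 9.0 kcal/mol for the barrier in electronic energy above the separated molecules at ωB97M-V/def2-TZVP//B3LYP-D3(BJ)/def2-SVP in the gas phase came out 8.6 kcal/mol too low. The product side comes out as a -49.3 kcal/mol reaction energy in electronic energy between the separate, relaxed molecules of the two sides at ωB97M-V/def2-TZVP//B3LYP-D3(BJ)/def2-SVP in the gas phase. The blind forecast of -46.0 kcal/mol for the reaction energy in electronic energy between the separate, relaxed molecules of the two sides at ωB97M-V/def2-TZVP//B3LYP-D3(BJ)/def2-SVP in the gas phase came out 3.3 kcal/mol too high.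

Now the kinds of energy. Zero-point energy is the vibrational energy that a molecule keeps even in its lowest vibrational state. Adding it, going from electronic energy to electronic energy with zero-point energy at B3LYP-D3(BJ)/def2-SVP in the gas phase moves the barrier, counted from the separated molecules, by 0.8 kcal/mol, which counts as about the same. For the thermal step, going from electronic energy to enthalpy at B3LYP-D3(BJ)/def2-SVP in the gas phase moves the barrier, counted from the separated molecules, by 0.3 kcal/mol, which counts as about the same. The free energy is another matter: going from electronic energy to free energy (harmonic, 1 atm) at B3LYP-D3(BJ)/def2-SVP in the gas phase raises the barrier, counted from the separated molecules, by 13.5 kcal/mol. With the other treatment of the soft vibrations, going from electronic energy to free energy (low modes after Grimme, 1 atm) at B3LYP-D3(BJ)/def2-SVP in the gas phase raises the barrier, counted from the separated molecules, by 14.1 kcal/mol. Changing the standard state, the same saddle point is quoted as a 29.2 kcal/mol barrier in free energy (harmonic, 1 M) above the separated molecules at ωB97M-V/def2-TZVP//B3LYP-D3(BJ)/def2-SVP in the gas phase.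

Now the starting point of the count. The two molecules form a complex, and from there the calculation has a 21.7 kcal/mol barrier in electronic energy above the complex of the two partners at ωB97M-V/def2-TZVP//B3LYP-D3(BJ)/def2-SVP in the gas phase. In free energy the same zero yields a 23.8 kcal/mol barrier in free energy (harmonic, 1 M) above the complex of the two partners at ωB97M-V/def2-TZVP//B3LYP-D3(BJ)/def2-SVP in the gas phase. At the level of the geometry, counted from the complex of the two partners the barrier in electronic energy at B3LYP-D3(BJ)/def2-SVP in the gas phase is 5.7 kcal/mol higher than counted from the separated molecules. Keep basis-set superposition in mind: with a double-zeta basis, partners that sit close use each other's basis functions, so the complex and the saddle point both come out a few kcal/mol too low relative to the separated molecules.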